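Let us begin with what stands on the board. In `C/[CH:9]=[N+:5](/C)[O-:8]`, C9 carries a methyl group and a hydrogen, and N5 carries a second methyl group along with O8, which bears the formal negative charge. In `N#C/[CH:3]=[CH:1]/C#N`, C3 and C1 each carry one cyano group, and the two are joined by a double bond. The step as drawn runs `C/[CH:9]=[N+:5](/C)[O-:8].N#C/[CH:3]=[CH:1]/C#N>>C[C@H:9]1[N:5](C)[O:8][C@H:1](C#N)[C@H:3]1C#N`. Reading across the arrow, C9-C3 forms and O8-C1 forms, while C3-C1 drops to a single bond and C9-N5 drops to a single bond. The product has a five-membered ring built from C9, N5, O8, C1 and C3, with a methyl group on C9, a methyl group on N5 and a cyano group on each of C1 and C3.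

The step drawn here, read from left to right, is a 1,3-dipolar cycloaddition of a nitrone to an alkene.

Before any number, we ask what one would expect from the structures alone. The forecaster reasoned that the two cyano groups would make the alkene a strong acceptor. It thought they would also make the transition state low in energy. The forecaster judged that the methyl groups would add only a modest cost. For the overall energy, the forecaster reasoned that trading two pi bonds for two sigma bonds and closing a five-membered ring would be strongly downhill. It thought the lost conjugation of the nitrone would temper this a little.

Now we want a number for the climb, and we fix our terms: here the level is ωB97M-V/def2-TZVP//B3LYP-D3(BJ)/def2-SVP in the gas phase, energies are told in electronic energy and a barrier is measured from the separated molecules, save where something else is named. For the saddle point joining these two molecules, the calculation gives a 7.8 kcal/mol barrier at ωB97M-V/def2-TZVP//B3LYP-D3(BJ)/def2-SVP in the gas phase, in electronic energy, above the separated molecules. The blind forecast of 13.0 kcal/mol for the barrier in electronic energy above the separated molecules at ωB97M-V/def2-TZVP//B3LYP-D3(BJ)/def2-SVP in the gas phase lies 5.2 kcal/mol over the calculated value.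

We shift the start of the count, and the board now shows a 15.5 kcal/mol barrier at ωB97M-V/def2-TZVP//B3LYP-D3(BJ)/def2-SVP in the gas phase, in electronic energy, above the complex of the two partners. How far apart do the two zeros lie? Counted from the complex of the two partners the barrier in electronic energy at B3LYP-D3(BJ)/def2-SVP in the gas phase is 11.0 kcal/mol higher than counted from the separated molecules. One caution: in a basis of this size each partner borrows the other's basis functions once the two are close, which lowers the complex and the transition state by a few kcal/mol against the separated molecules (basis-set superposition).

Next we hold the geometries and vary the level. Side by side, the barrier in electronic energy above the separated molecules in the gas phase, always with the saddle point and the minima on both sides as optimised at B3LYP-D3(BJ)/def2-SVP, comes to 2.9 kcal/mol at B3LYP-D3(BJ)/def2-SVP, 8.3 kcal/mol at M06-2X/def2-TZVP, 8.4 kcal/mol at ωB97X-D/6-311+G(d,p) and 7.8 kcal/mol at ωB97M-V/def2-TZVP. Against the geometry's own level, going from B3LYP-D3(BJ)/def2-SVP to M06-2X/def2-TZVP//B3LYP-D3(BJ)/def2-SVP, in electronic energy in the gas phase, raises the barrier, counted from the separated molecules, by 5.4 kcal/mol. Alongside that shift we write another: going from B3LYP-D3(BJ)/def2-SVP to ωB97X-D/6-311+G(d,p)//B3LYP-D3(BJ)/def2-SVP, in electronic energy in the gas phase, raises the barrier, counted from the separated molecules, by 5.5 kcal/mol.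

Last comes the surrounding medium. We start with acetonitrile, where the barrier, counted from the separated molecules, rises by 2.1 kcal/mol on the way from the gas phase into a conductor-like polarizable continuum model of acetonitrile, at B3LYP-D3(BJ)/def2-SVP, in electronic energy. With its second model, the barrier, counted from the separated molecules, rises by 1.4 kcal/mol on the way from the gas phase into the SMD (solvation model based on density) continuum model of acetonitrile, at B3LYP-D3(BJ)/def2-SVP, in electronic energy. We turn to toluene, where the barrier, counted from the separated molecules, rises by 1.1 kcal/mol on the way from the gas phase into a conductor-like polarizable continuum model of toluene, at B3LYP-D3(BJ)/def2-SVP, in electronic energy. With the second model of that solvent, the barrier, counted from the separated molecules, rises by 1.8 kcal/mol on the way from the gas phase into the SMD (solvation model based on density) continuum model of toluene, at B3LYP-D3(BJ)/def2-SVP, in electronic energy.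

Where does the step lead? We write a -12.0 kcal/mol reaction energy at B3LYP-D3(BJ)/def2-SVP in the gas phase, in electronic energy, between the minima at the two ends of the path. We add a -21.0 kcal/mol reaction energy at ωB97M-V/def2-TZVP//B3LYP-D3(BJ)/def2-SVP in the gas phase, in electronic energy, between the minima at the two ends of the path. We also have a -28.7 kcal/mol reaction energy at ωB97M-V/def2-TZVP//B3LYP-D3(BJ)/def2-SVP in the gas phase, in electronic energy, between the separate, relaxed molecules of the two sides. The blind forecast of -30.0 kcal/mol for the reaction energy in electronic energy between the separate, relaxed molecules of the two sides at ωB97M-V/def2-TZVP//B3LYP-D3(BJ)/def2-SVP in the gas phase lies 1.3 kcal/mol under the calculated value and counts as a hit.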